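`C=C[C:3]12O[N:7]1[C:9](N)=[CH:6]2`

One position varies in this series, the group on C3, and four groups are tried there: vinyl, tert-butyl, iminomethyl (cis) and acetyl. The rest of the molecule stays the same from member to member: an amino group on C9, a hydrogen on C6, and an oxygen joined to both C3 and N7. What happens to this skeleton, how high is the climb for each group, and which other quantity changes from member to member along with that climb?

What do all four share? For the vinyl member the reaction is drawn as `C=C[C:3]12O[N:7]1[C:9](N)=[CH:6]2>>C=C[c:3]1o[n:7][c:9](N)[cH:6]1`. The reactant `C=C[C:3]12[CH:6]=[C:9](N)[N:7]1O2` holds two fused rings: a three-membered ring of carbon, oxygen and nitrogen, and a four-membered ring of three carbons and that same nitrogen. The bond shared by the two rings is C3-N7. In every member C3-N7 breaks, and this is the one bond that breaks; none forms as drawn. The product `C=C[c:3]1[cH:6][c:9](N)[n:7]o1` holds a single five-membered ring, with its oxygen and nitrogen next to each other. Around that ring, C3-C6 gains double-bond character, C9-N7 gains double-bond character, and C9-C6 drops to a single bond. In the reactant C3 has four neighbours: the varied group, the oxygen, N7 and C6. In the product it has three, and N7 keeps only the oxygen and C9 as neighbours. C3 and C9 share no bond; N7 and C6 link them.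

What differs, and where does it stand? The varied group is joined directly to C3, one end of the breaking bond. In all four members the atom joined to C3 is a carbon, and the members can be sorted by what that carbon carries. Three of them have a double bond there. The vinyl group has a carbon-carbon double bond. The iminomethyl (cis) group in `[H]/N=C\C12C=C(N)N1O2` has a carbon-nitrogen double bond, and the acetyl group in `CC(=O)C12C=C(N)N1O2` has a carbon-oxygen double bond, with a methyl group on the same carbon. The fourth member stands alone as drawn: the tert-butyl group in `CC(C)(C)C12C=C(N)N1O2` has three methyl groups on that carbon and no double bond at all.

How high is the barrier to this ring opening for each group? Energies are given in electronic energy at ωB97M-V/def2-TZVP//B3LYP-D3(BJ)/def2-SVP in the gas phase, unless something else is named, and a barrier is counted from the minimum at the reactant end of the path. The four ring openings line up in rising order of the barrier in electronic energy above the minimum at the reactant end of the path at ωB97M-V/def2-TZVP//B3LYP-D3(BJ)/def2-SVP in the gas phase: the vinyl member, 18.6 kcal/mol; the tert-butyl member, 21.3 kcal/mol, and the iminomethyl (cis) member, 21.9 kcal/mol, about the same; the acetyl member, 23.9 kcal/mol. The series covers a range of 5.3 kcal/mol between the lowest and the highest value of the barrier in electronic energy above the minimum at the reactant end of the path at ωB97M-V/def2-TZVP//B3LYP-D3(BJ)/def2-SVP in the gas phase in the series.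

Which quantity goes with these barriers? The two ends of each path are a place to begin: a pair of fused rings on one side and a single ring on the other. How far apart in energy do those two ends lie? In rising order of the reaction energy in electronic energy between the minima at the two ends of the path at ωB97M-V/def2-TZVP//B3LYP-D3(BJ)/def2-SVP in the gas phase: the vinyl member, -68.1 kcal/mol; the acetyl member, -66.9 kcal/mol; the iminomethyl (cis) member, -65.7 kcal/mol, and the tert-butyl member, -64.8 kcal/mol, about the same. Does the reaction energy go along with the barrier here?

Among the four members, in three of the five pairs that differ in both, the lower barrier in electronic energy above the minimum at the reactant end of the path at ωB97M-V/def2-TZVP//B3LYP-D3(BJ)/def2-SVP in the gas phase goes with the lower reaction energy between the minima at the two ends of the path, in the other two with the higher: the two do not go one way together.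

The transition states come next. For all that is said about them, charges are IAO charges and bond orders are Wiberg bond orders in the IAO basis, at B3LYP-D3(BJ)/def2-SVP. Where on the path do these saddle points lie? The transition state is late in all four members.

How much of the breaking bond has gone by that point? C3-N7 has covered 61% of the way to its product bond order at the transition state of the vinyl member, and C3-N7 has covered 64% of the way to its product bond order at the transition state of the tert-butyl member. For the two remaining groups, C3-N7 has covered 64% of the way to its product bond order at the transition state of the iminomethyl (cis) member, and C3-N7 has covered 63% of the way to its product bond order at the transition state of the acetyl member.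

What length has the same bond reached there? The calculation arrives at a C3-N7 distance of 1.85 Å at the transition state of the vinyl member and a C3-N7 distance of 1.87 Å at the transition state of the tert-butyl member. The optimised structures of the other two members have a C3-N7 distance of 1.87 Å at the transition state of the iminomethyl (cis) member and a C3-N7 distance of 1.87 Å at the transition state of the acetyl member.

That leaves the two atoms at the ends of the breaking bond, and the group under test is joined to one of them. What charge does the far end bear, the nitrogen that the varied group never touches? In the computed structures there is -0.33 e on N7 at the transition state of the vinyl member and -0.34 e on N7 at the transition state of the tert-butyl member. Beside these stand -0.31 e on N7 at the transition state of the iminomethyl (cis) member and -0.33 e on N7 at the transition state of the acetyl member.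

What, then, of the carbon that carries the group? The computed charges begin with 0.40 e on C3 at the transition state of the vinyl member and 0.43 e on C3 at the transition state of the tert-butyl member. The remaining two are 0.38 e on C3 at the transition state of the iminomethyl (cis) member and 0.37 e on C3 at the transition state of the acetyl member. Does the charge on C3 at the transition state go along with the barrier here?

Among the four members, in two of the three pairs that differ in both, the lower barrier in electronic energy above the minimum at the reactant end of the path at ωB97M-V/def2-TZVP//B3LYP-D3(BJ)/def2-SVP in the gas phase goes with the more positive charge on C3 at the transition state, in the other one with the less positive: the two do not go one way together; in two further pairs the barrier differs though that charge does not.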